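In `COC(=O)[c:4]1nc[cH:6][n:1][n:8]1.CS[C:2]#[CH:3]>>COC(=O)[c:4]1nc[cH:6][cH:3][c:2]1SC.[N:1]#[N:8]`, C4-C2 and C6-C3 form, C4-N8 and N1-C6 break, and N1 and N8 leave as dinitrogen. Partner A is `COC(=O)[c:4]1nc[cH:6][n:1][n:8]1`, which bears N1, C4, C6 and N8, and partner B is `[CH:3]#[C:2]SC`, which bears C2 and C3. The step drawn here, read from left to right, is a Diels-Alder reaction of a triazine or pyridazine with an alkyne in which dinitrogen leaves in the same kinetic step. From the saddle point the path followed at this level leads down to the aromatic ring and dinitrogen and passes the bicyclic adduct's geometry without stopping at a minimum.

Partner A is a six-membered ring holding three nitrogen atoms, and the product is a six-membered ring holding one. In the new ring, C2 takes the place of N8 on C4, and C3 takes the place of N1 on C6. The ester group stands on C4, and the sulfur of the methylthio group stands on C2, while C6 and C3 each carry a hydrogen. The new bond between the two substituted carbons therefore has a counterpart between the two carbons bearing hydrogen. Do these two bonds keep pace? Have the ring bonds to N1 and N8 begun to give way by the saddle point? Which partner supplies electrons, and what does it cost to bend each partner into shape?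

The optimised saddle point has lengths of 2.68 Å for C4-C2 and 1.94 Å for C6-C3 and 1.37 Å for C4-N8 and 1.40 Å for N1-C6 at the transition state. For the two ring bonds, the starting values are a C4-N8 distance of 1.34 Å at the reactant end of the path and an N1-C6 distance of 1.33 Å.

How far has each bond come? By bond order is meant the Wiberg bond order in the IAO basis, by charge the IAO charge, at B3LYP-D3(BJ)/def2-SVP. Of the two new bonds, the bond order of C4-C2 at the transition state, 0.15, is smaller than that of C6-C3, 0.49. In terms of progress, C6-C3 stands at 34% of its change in bond order at the transition state, and C4-C2 stands at 11% of its change in bond order. For the ring bonds, C4-N8 stands at 10% of its change in bond order, and N1-C6 stands at 19% of its change in bond order. As for the sequence, along the path C4-C2 lags behind C6-C3, and along the path N1-C6 and C4-N8 change together. The path runs in two stages through a single transition state, with no minimum between them. Where between reactant and product does the saddle point lie? The transition state is early.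

Energies come next. The setting, unless another is named: free energy (harmonic, 1 atm), PBE0-D3(BJ)/def2-SVP//B3LYP-D3(BJ)/def2-SVP, the gas phase, with a barrier measured from the complex of the two partners.

Which way does charge move? Partner B has given up 0.18 e of charge at the transition state. On the orbital side, the gap from the HOMO of partner B to the LUMO of partner A at B3LYP-D3(BJ)/def2-SVP, 3.7 eV, is smaller than the gap from the HOMO of partner A to the LUMO of partner B at B3LYP-D3(BJ)/def2-SVP, 6.6 eV.

What is the price of reaching this shape? The electronic distortion energy of partner B at B3LYP-D3(BJ)/def2-SVP in the gas phase, 11.4 kcal/mol, is smaller than that of partner A, 21.4 kcal/mol. In the balance for the saddle point, the 21.4 kcal/mol of electronic energy to distort partner A, the 11.4 kcal/mol of electronic energy to distort partner B and the electronic interaction energy of -19.7 kcal/mol between them add up to the barrier of 13.1 kcal/mol in electronic energy above the separated molecules at B3LYP-D3(BJ)/def2-SVP in the gas phase.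

How high is the climb from the complex? The calculation gives a 22.7 kcal/mol barrier in free energy (harmonic, 1 atm) above the complex of the two partners at PBE0-D3(BJ)/def2-SVP//B3LYP-D3(BJ)/def2-SVP in the gas phase. Where does the step end? The path closes with a reaction energy that comes to -97.5 kcal/mol in free energy (harmonic, 1 atm) between the minima at the two ends of the path at PBE0-D3(BJ)/def2-SVP//B3LYP-D3(BJ)/def2-SVP in the gas phase. On the same geometries the more reliable ωB97M-V/def2-TZVP gives this step an electronic barrier of 21.2 kcal/mol above the separated molecules.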